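Notes to self on a substitution at a primary carbon, forecast set against calculation.

The forecaster thought at once of a one-step backside displacement. The drawn reaction is `[SH-:7].C[CH2:1][Cl:3]>>C[CH2:1][SH:7].[Cl-:3]`. An anion with the formal charge on S7 meets a chloroalkane whose C1 carries a methyl group, two hydrogens and Cl3. Two bonds change: S7-C1 forms and C1-Cl3 breaks. For naming, partner A is `[SH-:7]`, which bears S7, and partner B is `C[CH2:1][Cl:3]`, which bears C1 and Cl3.

The reasoning toward the barrier went as follows. The forecaster judged the sulfur anion to be a soft and strong nucleophile toward saturated carbon. It reasoned that chloride should leave readily in a polar medium. The methyl group next to the reacting carbon was expected to slow the attack slightly, while the centre should stay accessible. The forecaster argued that the continuum would stabilise the free anion, so the climb from the separated molecules should be greater than a gas-phase picture would suggest. A moderate barrier was what it expected.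

Then the geometry. The forecaster assumed that the reaction would release energy, since it thought the new bond to sulfur strong and the chloride anion stable. The forecaster inferred that the saddle point should come early in the approach of sulfur. The breaking bond was expected to be moderately stretched, and the forming contact was expected to be still considerably longer than the finished bond. The forecaster concluded from this pair of distances that the transition state would be early.

Now the calculation, geometry before energy. As for the overall course, the path runs in one stage. The saddle point is identified by a single imaginary frequency of 410i cm-1. For reference on the forming bond, the calculation gives S7-C1 at 1.85 Å at the product end of the path. At the saddle point the calculation puts S7-C1 at 2.70 Å at the transition state. On this distance: the forecast of 2.55 Å for S7-C1 came out 0.15 Å too short, which counts as a hit. The leaving-group bond starts out with C1-Cl3 at 1.84 Å at the reactant end of the path. The calculation then gives C1-Cl3 at 2.33 Å at the transition state. On this distance: the forecast of 2.25 Å for C1-Cl3 came out 0.08 Å too short, which counts as a hit.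

How does the charge move? A convention to write down once: the bond orders are of Wiberg's kind, in the IAO basis and the charges are IAO charges, at B3LYP-D3(BJ)/ma-def2-SVP (with p functions on hydrogen). The calculation gives a charge of -1.05 e on S7 at the reactant end of the path and a charge of -0.80 e on S7 at the transition state. At the other end it gives a charge of -0.20 e on Cl3 at the reactant end of the path and a charge of -0.63 e on Cl3 at the transition state. Counted per fragment, partner A has given up 0.27 e of charge at the transition state.

Next the energies, which need their convention: what follows is electronic energy with zero-point energy at ωB97M-V/def2-TZVP on geometries from B3LYP-D3(BJ)/ma-def2-SVP (with p functions on hydrogen) in a conductor-like polarizable continuum model of acetonitrile wherever nothing else is named, with each barrier counted from the separated molecules; the geometries were optimised in that medium too. What does it cost to reach the saddle-point shapes? The split of the barrier says that the 0.0 kcal/mol of electronic energy to distort partner A, the 18.6 kcal/mol of electronic energy to distort partner B and the electronic interaction energy of -6.8 kcal/mol between them add up to the barrier of 11.8 kcal/mol in electronic energy above the separated molecules at B3LYP-D3(BJ)/ma-def2-SVP (with p functions on hydrogen) in a conductor-like polarizable continuum model of acetonitrile. The calculation also gives a reaction energy in electronic energy with zero-point energy between the separate, relaxed molecules of the two sides at ωB97M-V/def2-TZVP//B3LYP-D3(BJ)/ma-def2-SVP (with p functions on hydrogen) in a conductor-like polarizable continuum model of acetonitrile that comes to -22.0 kcal/mol. The number that was asked for is a barrier of 16.9 kcal/mol in electronic energy with zero-point energy above the separated molecules at ωB97M-V/def2-TZVP//B3LYP-D3(BJ)/ma-def2-SVP (with p functions on hydrogen) in a conductor-like polarizable continuum model of acetonitrile. On the height of the climb: the blind forecast of 22.0 kcal/mol for the barrier in electronic energy with zero-point energy above the separated molecules at ωB97M-V/def2-TZVP//B3LYP-D3(BJ)/ma-def2-SVP (with p functions on hydrogen) in a conductor-like polarizable continuum model of acetonitrile came out 5.1 kcal/mol too high.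

Finally, where on the way from reactants to products does the saddle point stand? In terms of bond orders, S7-C1 has covered 35% of the way to its product bond order at the transition state, and C1-Cl3 has covered 50% of the way to its product bond order. For the pair, on average the two forming and breaking bonds stand at 43% of their change in bond order. On the position of the transition state: the blind forecast that the transition state would be early does not hold: the saddle point is central.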